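`c1ccc(/[CH:7]=[CH:8]/[CH2:9][SiH3:2])cc1>>c1ccc([C@H:7]([SiH3:2])[CH:8]=[CH2:9])cc1`

`C/[CH:7]=[CH:8]/[CH2:9][SiH3:2]>>C[C@H:7]([CH:8]=[CH2:9])[SiH3:2]`

The two reactions shown share their class: either one, taken from left to right as drawn, is a 1,3-silyl shift of an allylsilane.

One group separates the two reactions: the substituent on C7 is a phenyl ring in the phenyl member and a methyl group in the methyl member. On the left-hand side of each reaction stands an open chain in which the silyl group, through its silicon atom Si2, is bonded to the methylene carbon C9; C9 is bonded to C8, and C8 is doubly bonded to C7, which bears the phenyl ring or the methyl group. On the right-hand side, C7 is a saturated carbon bearing the silyl group, and C9 is a methylene end doubly bonded to C8. The right-hand side has the bond Si2-C7, which the left-hand side lacks, and the bond Si2-C9 is gone. C9-C8 rises to a double bond, and C8-C7 drops to a single bond. The changed group stands directly on C7 on both sides, and so on an atom whose bonds change: on an alkene carbon at the left, and on the carbon that holds silicon at the right.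

Both reaction energies are defined alike: the difference between the reactant and the product, each at its lowest located minimum, with the left-hand side subtracted; reaction energies are ranked with their signs, the more negative being the lower, and not ranked at 1.0 kcal/mol or less apart; the reaction energies compared are electronic ones, from the single level B3LYP-D3(BJ)/def2-SVP; in the solvent model no structure is relaxed again: reactants and products stand as optimised in the gas phase.

The reaction energies in the gas phase are 6.2 kcal/mol (the phenyl member) and 3.5 kcal/mol (the methyl member), so that the methyl member lies 2.7 kcal/mol lower.

Taken in a conductor-like polarizable continuum model of acetonitrile, the reaction energy is 6.6 kcal/mol in the phenyl member's case and 3.4 kcal/mol in the methyl member's, so that the methyl member lies 3.2 kcal/mol lower.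

The difference, the methyl member's reaction energy less the phenyl member's, is what a formal exchange would cost or give: the methyl member's reaction forwards together with the phenyl member's backwards.

Between the gas phase and the conductor-like model of acetonitrile the shifts in reaction energy are +0.4 kcal/mol for the phenyl member, -0.1 kcal/mol for the methyl member; the difference reads -2.7 kcal/mol in the gas phase and -3.2 kcal/mol in the conductor-like model of acetonitrile and so changes by 0.5 kcal/mol.

In this class, where 241 pairs of 183 reactions are counted, one reaction energy shifts by 0.1 kcal/mol and a pair's difference by 0.2 kcal/mol (median sizes); in eight pairs out of ten the difference changes by 0.5 kcal/mol at most; ranking is possible in the gas phase for 133 pairs: in the conductor-like model of acetonitrile the ranking comes out the same in 122, opposite in none, too close to call in 11; this pair was itself counted.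

For one more pair from the class, the difference in the conductor-like model of acetonitrile can be put equal to the one in the gas phase, a rule that is off by 0.5 kcal/mol or less eight times out of ten; the lower member stays the lower in 122 of 133 pairs that can be ranked; here the difference is no steadier than a single reaction energy, whose median shift is 0.1 kcal/mol against 0.2 kcal/mol; the 0.5 kcal/mol reflects how the differences scatter, not how accurate the continuum model is.

This pair: a change of 0.5 kcal/mol in the difference, within the 0.5 kcal/mol that covers eight pairs in ten; the methyl member stays the lower member, in the gas phase and in the conductor-like model of acetonitrile.

How often such an estimate holds was counted on some computed cases of the class; for further cases it may hold less often.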